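`C/[CH:3]=[CH:2]/[CH:1]=[CH:5]/C#N.FC(F)(F)[CH:4]=[O:9]>>C[C@H:3]1[CH:2]=[CH:1][C@@H:5](C#N)[O:9][C@H:4]1C(F)(F)F`

`C/[CH:3]=[CH:2]/[CH:1]=[CH:5]/C#N.C[CH:4]=[O:9]>>C[C@@H:3]1[CH:2]=[CH:1][C@H:5](C#N)[O:9][C@@H:4]1C`

Read from left to right, both reactions drawn here are of one class: each is a hetero-Diels-Alder reaction of a diene with a heterodienophile.

The single change between the two structures is the group on C4: the trifluoromethyl member bears a trifluoromethyl group there, the methyl member a methyl group. C4 is the carbonyl carbon of an aldehyde, doubly bonded to O9 and carrying one hydrogen in both members. The diene is the same molecule in both: a chain of four carbons, C3, C2, C1 and C5, with double bonds at C3-C2 and C1-C5, a methyl group on C3 and a cyano group on C5. In both reactions two bonds form, C3-C4 and C5-O9, and no bond breaks as drawn. C3-C2 drops to a single bond, C1-C5 drops to a single bond and C4-O9 drops to a single bond, while C2-C1 rises to a double bond. The changed group sits directly on a reacting atom: C4 is one end of the new bond C3-C4. Each product is a six-membered ring of five carbons and one oxygen, running through C3, C2, C1, C5, O9 and C4, with a double bond at C2-C1. The cyano group stands on C5, the methyl group of the diene on C3 and the changed group on C4, and each of these three ring carbons is a stereocentre as drawn.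

The zero of both barriers is the separated molecules; two barriers that lie 1.0 kcal/mol or less apart count as too close to call; every barrier below is an electronic energy at B3LYP-D3(BJ)/def2-SVP; each structure is the one optimised in the gas phase, with the solvent model added by a single-point calculation.

For the trifluoromethyl member the barrier in the gas phase is 16.5 kcal/mol, for the methyl member it is 25.8 kcal/mol; the gap is 9.3 kcal/mol, and the lower barrier is the trifluoromethyl member's.

The trifluoromethyl member comes to a barrier of 16.8 kcal/mol in a conductor-like polarizable continuum model of toluene, the methyl member to one of 27.0 kcal/mol: the trifluoromethyl member has the lower barrier, by 10.2 kcal/mol.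

The trifluoromethyl member's barrier moves by +0.3 kcal/mol from the gas phase to the conductor-like model of toluene, the methyl member's by +1.2 kcal/mol; the methyl member's barrier less the trifluoromethyl member's makes a gap of +9.3 kcal/mol before the change and of +10.2 kcal/mol after, a move of 0.9 kcal/mol.

Over 507 counted pairs, made of 515 reactions of this class, a barrier's move has a median size of 0.5 kcal/mol, a gap's move one of 0.3 kcal/mol, and eight of ten gaps move by no more than 0.7 kcal/mol; among the 355 pairs with a called gap in the gas phase the order is the same in the conductor-like model of toluene for 337, the other way round for none and too close to call for 18; the count takes in this pair too.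

When a further pair of the class is taken up, the gap in the conductor-like model of toluene is estimated as the gap in the gas phase, plus or minus 0.7 kcal/mol in eight cases of ten; the barriers themselves move somewhat further: 0.5 kcal/mol in the median against 0.3 kcal/mol, less than twice as far; what is counted is what the change of medium does to a pair's gap, not the error of the continuum model.

Worked on this pair: a move of 0.9 kcal/mol, beyond the allowance of 0.7 kcal/mol; the trifluoromethyl member has the lower barrier in the gas phase and in the conductor-like model of toluene alike: the order holds.

How often such an estimate holds was counted on some computed cases of the class; for further cases it may hold less often.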